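Start with the groups on and next to the reacting atoms, all of which you can read from the drawing: `C/[N:9]=[C:3](\C)[O:8][c:6]1cccc(Cl)c1>>C[N:9]([C:3](C)=[O:8])[c:6]1cccc(Cl)c1`. As drawn, from left to right, this step is a Chapman rearrangement.

What do you see on the left? C3 carries a methyl group, stands in a double bond to N9 and has a single bond to O8. N9 carries a methyl group of its own and is bonded to nothing else beyond C3. O8 links C3 to C6, and C6 is a carbon of a benzene ring. How many atoms does that ring have? Six, all carbon, and the drawing shows the same ring on both sides. Where is the chlorine? It stands on a ring carbon meta to C6, two ring bonds away, and it is no reacting atom. The remaining ring positions carry hydrogen.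

What separates the two atoms that must join? C6 and N9 are linked through O8 and C3, three bonds along the chain. One molecule goes in and one comes out, with no atom gained or lost, so the two structures are isomers.

Which bonds change? Four of them. C6-N9 forms. C6-O8 breaks. O8-C3 rises to a double bond. C3-N9 drops to a single bond.

What is new on the right? The product is an amide: O8 is now a carbonyl oxygen bonded to C3 alone, and N9 bears three carbons, namely C3, C6 and its methyl group.

Gas phase, electronic energies, barriers from the reactant at its lowest located minimum; the geometries come from B3LYP-D3(BJ)/def2-SVP. Between B3LYP-D3(BJ)/def2-SVP and B3LYP-D3(BJ)/def2-TZVP this step's barrier moves by -0.4 kcal/mol: from 39.7 kcal/mol to 39.3 kcal/mol. Among the 117 steps of its class computed alike the median move is -0.5 kcal/mol; between -1.8 kcal/mol and +0.1 kcal/mol lie eight of ten: this step lies inside that span. A small median move, -0.5 kcal/mol: what counts on a next step of this class computed alike is the allowance, 1.3 kcal/mol around the barrier at B3LYP-D3(BJ)/def2-SVP with the median added: it held in eight of ten or more of these steps. For this step the sum is 39.2 kcal/mol and the barrier at B3LYP-D3(BJ)/def2-TZVP 39.3 kcal/mol: 0.1 kcal/mol apart, within the allowance; without the median added the miss is 0.4 kcal/mol; this step is itself among the 117 steps counted.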